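`COc1ccccc1[C:5]#[N+:7][O-:8].Cl[CH:1]=[CH2:6]`

In the nitrile oxide, C5 carries an aryl ring with a methoxy group in the ortho position, and the chain from C5 runs through N7, which bears the formal positive charge, to O8, which bears the formal negative one. On the alkene, C1 carries the chlorine and one hydrogen, while C6 is a bare methylene end. The step as drawn is `COc1ccccc1[C:5]#[N+:7][O-:8].Cl[CH:1]=[CH2:6]>>COc1ccccc1[C:5]1=[N:7][O:8][C@@H:1](Cl)[CH2:6]1`. Two bonds form: C5-C6 joins the aryl-bearing carbon to the methylene end, and O8-C1 joins the oxygen to the carbon that holds the chlorine. The drawn product therefore has a ring of five atoms, made up of C5, N7, O8, C1 and C6. C6-C1 drops to a single bond. C5-N7 is drawn triple in the reactant and double in the product, and the formal charges on N7 and O8 are gone.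

The step drawn here, read from left to right, is a 1,3-dipolar cycloaddition of a nitrile oxide to an alkene.

The forecaster judged the chloroalkene to be a sluggish partner. It reasoned that the chlorine would withdraw inductively and donate into the pi system, and it thought that neither frontier orbital of the alkene would shift much. The forecaster assumed that conjugation between the aryl ring and the nitrile oxide would be partly lost at the transition state, and that this loss would add to the barrier. The ortho methoxy group was thought to force some twisting around C5. The forecaster concluded that the barrier should stand somewhat above that of a simple alkene. The forecaster expected a strongly exothermic step. It reasoned that two pi bonds would be traded for two sigma bonds, and it thought that the loss of the separated charges of the nitrile oxide would release further energy.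

To fix the terms, unless something else is named, an energy here is an electronic energy at ωB97M-V/def2-TZVP on geometries from B3LYP-D3(BJ)/def2-SVP in the gas phase and a barrier is counted from the separated molecules. For the saddle point joining the two sides, the calculation gives a 14.8 kcal/mol barrier at ωB97M-V/def2-TZVP//B3LYP-D3(BJ)/def2-SVP in the gas phase, in electronic energy, above the separated molecules. The blind forecast of 16.0 kcal/mol for the barrier in electronic energy above the separated molecules at ωB97M-V/def2-TZVP//B3LYP-D3(BJ)/def2-SVP in the gas phase lies 1.2 kcal/mol over the calculated value and counts as a hit.

That number belongs to one level among several. One set of structures, the saddle point and the minima on both sides as optimised at B3LYP-D3(BJ)/def2-SVP, gives a barrier in electronic energy above the separated molecules in the gas phase of 10.2 kcal/mol at B3LYP-D3(BJ)/def2-SVP, 13.7 kcal/mol at M06-2X/6-31G(d), 15.3 kcal/mol at ωB97X-D/6-311+G(d,p) and 14.8 kcal/mol at ωB97M-V/def2-TZVP. Set against the level of the geometries, in electronic energy in the gas phase, the change from B3LYP-D3(BJ)/def2-SVP to M06-2X/6-31G(d)//B3LYP-D3(BJ)/def2-SVP raises the barrier, counted from the separated molecules, by 3.5 kcal/mol. On the same footing, in electronic energy in the gas phase, the change from B3LYP-D3(BJ)/def2-SVP to ωB97X-D/6-311+G(d,p)//B3LYP-D3(BJ)/def2-SVP raises the barrier, counted from the separated molecules, by 5.1 kcal/mol.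

One further variation remains. Going from the gas phase to a conductor-like polarizable continuum model of acetonitrile at B3LYP-D3(BJ)/def2-SVP, in electronic energy, moves the barrier, counted from the separated molecules, by 0.9 kcal/mol: the two values count as about the same. Next, going from the gas phase to the SMD (solvation model based on density) continuum model of acetonitrile at B3LYP-D3(BJ)/def2-SVP, in electronic energy, moves the barrier, counted from the separated molecules, by 0.3 kcal/mol: the two values count as about the same. A second pair of shifts closes the comparison. Going from the gas phase to a conductor-like polarizable continuum model of toluene at B3LYP-D3(BJ)/def2-SVP, in electronic energy, moves the barrier, counted from the separated molecules, by 0.5 kcal/mol: the two values count as about the same. Then, going from the gas phase to the SMD (solvation model based on density) continuum model of toluene at B3LYP-D3(BJ)/def2-SVP, in electronic energy, moves the barrier, counted from the separated molecules, by 0.6 kcal/mol: the two values count as about the same.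

Where the step leads is the remaining question. The geometry's own level returns a -35.5 kcal/mol reaction energy at B3LYP-D3(BJ)/def2-SVP in the gas phase, in electronic energy, between the minima at the two ends of the path. The path ends on a -44.8 kcal/mol reaction energy at ωB97M-V/def2-TZVP//B3LYP-D3(BJ)/def2-SVP in the gas phase, in electronic energy, between the minima at the two ends of the path. The separated molecules give a -52.2 kcal/mol reaction energy at ωB97M-V/def2-TZVP//B3LYP-D3(BJ)/def2-SVP in the gas phase, in electronic energy, between the separate, relaxed molecules of the two sides. The blind forecast of -45.0 kcal/mol for the reaction energy in electronic energy between the separate, relaxed molecules of the two sides at ωB97M-V/def2-TZVP//B3LYP-D3(BJ)/def2-SVP in the gas phase lies 7.2 kcal/mol over the calculated value.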